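The diazo compound `CC[CH:1]=[N+:2]=[N-:6]` carries an ethyl group and one hydrogen on C1. C1 is joined to N2, which bears the formal positive charge, and N2 is joined to the terminal N6, which bears the formal negative charge. The alkene `NC(=O)[CH:8]=[CH2:9]` has a primary amide group on C8, while C9 is an unsubstituted methylene end.

The product `CC[C@@H:1]1[N:2]=[N:6][C@@H:8](C(N)=O)[CH2:9]1` is a five-membered ring. To reach it from the two partners, C1-C9 forms and N6-C8 forms. In the drawn structures C1-N2 drops to a single bond, and so does C9-C8. The ethyl group and the amide group end up on two ring carbons, C1 and C8, which are separated by C9 on one side and by the two nitrogen atoms on the other.

What does the arrangement of the reacting atoms look like at the top of the path? C1, N2, N6, C8 and C9 form a ring of five atoms there, and the amide carbonyl group is s-cis to the reacting C8-C9 double bond.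

Three questions remain open. How is the path built? Where on it does the transition state lie? How high is the climb?

On the build of the path, the path has a single stage.

To follow the two new bonds along it, a few conventions are needed. As for the measure of bonding, the bond orders are of Wiberg's kind, in the IAO basis. As for the energies, what follows is electronic energy at B3LYP-D3(BJ)/def2-SVP in the gas phase wherever nothing else is named, with each barrier counted from the complex of the two partners.

The place to look on the reactant side of the path is the pair of gaps between the partners, one from C1 to the methylene end and one from N6 to the carbon that bears the amide group. In the calculation, at 26% of the stretch of the path in which the bonds change the electronic energy at B3LYP-D3(BJ)/def2-SVP in the gas phase is 9.4 kcal/mol above the complex of the two partners, with C1-C9 at 2.31 Å (bond order 0.23), N6-C8 at 2.56 Å (0.13).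

Where does the top of the path come? According to the computed path, the transition state comes at 36% of the stretch of the path in which the bonds change. In terms of the bonds, judged by how far the bond changes have come, the transition state is early.

How high is that top? The path itself shows a 10.5 kcal/mol barrier in electronic energy above the complex of the two partners at B3LYP-D3(BJ)/def2-SVP in the gas phase. A single-point energy on the same geometries yields an 11.9 kcal/mol barrier in electronic energy above the complex of the two partners at ωB97M-V/def2-TZVP//B3LYP-D3(BJ)/def2-SVP in the gas phase.

At what point of the path does each new bond pass the midpoint of its own change? For the carbon-carbon bond, C1-C9 reaches half of its change at 43% of the stretch of the path in which the bonds change. For the nitrogen-carbon bond, N6-C8 reaches half of its change at 60% of that stretch.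

What is left to look at is the product end, where the ring of the drawn product has to show itself in the same two distances and their bond orders. Close to the end, at 96% of the stretch of the path in which the bonds change the electronic energy at B3LYP-D3(BJ)/def2-SVP in the gas phase is 24.8 kcal/mol below the complex of the two partners, with C1-C9 at 1.56 Å (bond order 0.97), N6-C8 at 1.68 Å (0.85).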